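Start with the bonds to be made and broken, by their atom labels, as this reaction draws them: `C[C:4]#[N+:7][CH2-:2].CO/[CH:5]=[CH:8]/[N+](=O)[O-]>>CO[C@H:5]1[C:4](C)=[N:7][CH2:2][C@@H:8]1[N+](=O)[O-]`. As drawn, from left to right, this step is a 1,3-dipolar cycloaddition of a nitrile ylide to an alkene. Two new bonds have to be made, C4-C5 and C2-C8, and nothing on the drawing has to break. C5-C8 drops to a single bond.

The ylide is `[CH2-:2][N+:7]#[C:4]C`. Its chain runs from a methyl group through C4 and N7 to C2, a methylene end. C4 and N7 share a triple bond, N7 carries the formal plus charge and C2 the formal minus charge. The methyl group stays on C4 from left to right.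

The alkene is `CO/[CH:5]=[CH:8]/[N+](=O)[O-]`, two carbons joined by a double bond, each with one hydrogen. C5 carries a methoxy group through its oxygen, C8 carries a nitro group through its nitrogen, and the two groups stand trans across the double bond as drawn. Both groups keep their atoms and their place on the carbon that holds them.

The pairing of the ends is fixed by the drawing: C4, the carbon with the methyl group, meets C5, the carbon with the methoxy group, and the methylene carbon C2 meets C8, the carbon with the nitro group.

The product `CO[C@H:5]1[C:4](C)=[N:7][CH2:2][C@@H:8]1[N+](=O)[O-]` is a ring of five atoms, C5, C4, N7, C2 and C8, and the formal charges on N7 and C2 are gone. N7 is tied to C4 by the one double bond of the ring, and C2 is a ring methylene between N7 and C8. C5 and C8 are each a stereocentre as drawn, with one hydrogen on each.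

On geometries from B3LYP-D3(BJ)/def2-SVP throughout: electronic energies in the gas phase, with barriers from the complex of the two partners. From the separated molecules this step's barrier at B3LYP-D3(BJ)/def2-SVP reads -2.3 kcal/mol: the minus sign means that the saddle point lies below them; they first bind to a complex 8.1 kcal/mol below them, and from that complex the barriers here are counted. One caution: in a basis of this size each partner borrows the other's basis functions once the two are close, which lowers the complex and the transition state by a few kcal/mol against the separated molecules (basis-set superposition). This step's barrier is 5.8 kcal/mol at B3LYP-D3(BJ)/def2-SVP and 5.6 kcal/mol at B3LYP-D3(BJ)/def2-TZVP: it moves by -0.2 kcal/mol. The class's own record, 193 steps computed alike: a median move of +0.3 kcal/mol, eight of ten from -0.3 kcal/mol to +0.7 kcal/mol: this step lies inside that span. The class's median move, +0.3 kcal/mol, is small: what counts on a next step of this class computed alike is the allowance: the barrier at B3LYP-D3(BJ)/def2-SVP with the median added came within 0.6 kcal/mol of the barrier at B3LYP-D3(BJ)/def2-TZVP in eight of ten or more of these steps. For this step the sum is 6.1 kcal/mol and the barrier at B3LYP-D3(BJ)/def2-TZVP 5.6 kcal/mol: 0.5 kcal/mol apart, within the allowance; without the median added the miss is 0.2 kcal/mol; this step is one of the 193 steps counted.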